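`C[C:4]1(C)[C:6](=O)[O:3][C@H:8]1c1ccccc1Cl`

C4 carries two methyl groups. C8 carries one hydrogen and a phenyl ring with a chlorine ortho to C8. C6 is the carbonyl carbon, bonded to C4, and O3 bridges C6 and C8. The lactone ring in the reactant has four members.

The reaction as drawn is `C[C:4]1(C)[C:6](=O)[O:3][C@H:8]1c1ccccc1Cl>>C[C:4](C)=[C:6]=O.Clc1ccccc1[CH:8]=[O:3]`. As drawn, from left to right, this step is a [2+2] cycloreversion of a beta-lactone to a ketene and a carbonyl compound. Two bonds break, C4-C8 and O3-C6. C4-C6 rises to a double bond and C8-O3 rises to a double bond, which leaves a ketene and an aldehyde.

How high should the climb be from the structures alone? The forecaster expected the aryl group on C8 to ease the barrier, and it expected the two methyl groups on C4 to do the same. The forecaster reasoned that the two new double bonds and the opening of the ring would be set against the two lost single bonds. It expected the step to be uphill in electronic energy because the ketene would be a high-energy product. The forecaster thought the stabilisation of the ester group would be given up as well.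

Now the calculation. For everything below, energies are given in electronic energy at ωB97M-V/def2-TZVP//B3LYP-D3(BJ)/def2-SVP in the gas phase, unless something else is named, and a barrier is counted from the reactant at its lowest located minimum. The saddle point stands at a 59.9 kcal/mol barrier in electronic energy above the reactant at its lowest located minimum at ωB97M-V/def2-TZVP//B3LYP-D3(BJ)/def2-SVP in the gas phase. The blind forecast of 38.0 kcal/mol for the barrier in electronic energy above the reactant at its lowest located minimum at ωB97M-V/def2-TZVP//B3LYP-D3(BJ)/def2-SVP in the gas phase was 21.9 kcal/mol too low.

One saddle point, several correct numbers, so note the kind each time. With zero-point energy the calculation has a 56.7 kcal/mol barrier in electronic energy with zero-point energy above the reactant at its lowest located minimum at ωB97M-V/def2-TZVP//B3LYP-D3(BJ)/def2-SVP in the gas phase. Enthalpy comes next, with a 57.2 kcal/mol barrier in enthalpy above the reactant at its lowest located minimum at ωB97M-V/def2-TZVP//B3LYP-D3(BJ)/def2-SVP in the gas phase.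

Next is the quantity that enters a rate: the difference between the saddle point and the starting reactant, with thermal motion and entropy both counted. The harmonic treatment gives a 56.1 kcal/mol barrier in free energy (harmonic, 1 atm) above the reactant at its lowest located minimum at ωB97M-V/def2-TZVP//B3LYP-D3(BJ)/def2-SVP in the gas phase. The other treatment of the low modes gives a 56.3 kcal/mol barrier in free energy (low modes after Grimme, 1 atm) above the reactant at its lowest located minimum at ωB97M-V/def2-TZVP//B3LYP-D3(BJ)/def2-SVP in the gas phase. With the standard state changed, the harmonic figure is a 56.1 kcal/mol barrier in free energy (harmonic, 1 M) above the reactant at its lowest located minimum at ωB97M-V/def2-TZVP//B3LYP-D3(BJ)/def2-SVP in the gas phase. The same change on the Grimme side gives a 56.3 kcal/mol barrier in free energy (low modes after Grimme, 1 M) above the reactant at its lowest located minimum at ωB97M-V/def2-TZVP//B3LYP-D3(BJ)/def2-SVP in the gas phase.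

Where does the count start? Up to here every barrier starts from the reactant at its lowest located minimum. The minimum at the reactant end of the path is a starting point of its own, and from there the calculation has a 59.9 kcal/mol barrier in electronic energy above the minimum at the reactant end of the path at ωB97M-V/def2-TZVP//B3LYP-D3(BJ)/def2-SVP in the gas phase.

Where the step leads is the final entry for these notes. The step ends with a reaction energy of 32.2 kcal/mol in electronic energy between the minima at the two ends of the path at ωB97M-V/def2-TZVP//B3LYP-D3(BJ)/def2-SVP in the gas phase. The geometry method gives a reaction energy of 27.2 kcal/mol in electronic energy between the minima at the two ends of the path at B3LYP-D3(BJ)/def2-SVP in the gas phase. Full separation gives a reaction energy of 37.7 kcal/mol in electronic energy between the separate, relaxed molecules of the two sides at ωB97M-V/def2-TZVP//B3LYP-D3(BJ)/def2-SVP in the gas phase. The blind forecast of 15.0 kcal/mol for the reaction energy in electronic energy between the separate, relaxed molecules of the two sides at ωB97M-V/def2-TZVP//B3LYP-D3(BJ)/def2-SVP in the gas phase was 22.7 kcal/mol too low.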